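I begin with the drawing. `c1(c[c:7](C/C=C/c2cc(c(cc2)OC)O)[c:6]([cH:5][c:3]1[O:2][C:11](C)(C)[CH:9]=[CH2:1])CC=C)OC>>O(C)C1=C[C:7](=[C:6](CC=C)[C@H:5]([CH2:1][CH:9]=[C:11](C)C)[C:3]1=[O:2])C/C=C/c1cc(c(OC)cc1)O` C3 carries the ether oxygen O2. O2 sits on C11, and C11 bears two methyl groups and the vinyl group made of C9 and C1. The ring carbon on the far side of C3 carries a methoxy group. C5 carries a hydrogen and lies between C3 and C6. C6 carries an allyl group. C7 carries the long side chain with the second aryl ring.

What happens here is a Claisen shift of an allyl aryl ether.

I commit to the bonds. C5-C1 forms. O2-C11 breaks. C3-O2 becomes double, so C3 becomes a ketone carbon. C11-C9 turns into a double bond, and C9-C1 becomes a single bond. C5-C3 and C6-C5 drop to single bonds, and C6-C7 becomes double. In the product C5 carries its hydrogen and C1.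

Before any number I turn to the forecaster. The forecaster reasoned that the tertiary allylic centre at C11 would stabilise positive charge and weaken O2-C11. It expected a barrier lower than that of the parent ether for this reason. The forecaster judged that both partial bonds should be long at the transition state. It expected O2-C11 to stretch beyond the unsubstituted case. It reasoned that C5-C1 should be the longer of the two since bond breaking should be further along than bond making.

Now the geometry. In the reactant I read O2-C11 at 1.45 Å at the path's start. The saddle point shows lengths of 2.16 Å for C5-C1 and 2.12 Å for O2-C11 at the saddle. The product has C5-C1 at 1.57 Å at the end of the path.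

The blind forecast of 2.45 Å for C5-C1 in the transition state is 0.29 Å longer than the calculated value. On the oxygen side, the guess of 2.35 Å for O2-C11 is 0.23 Å longer than the calculated value.

Next I want bond orders. Bond orders are of Wiberg's kind, computed with GFN2-xTB. The saddle point has C5-C1 with a bond order of 0.34 in the transition state and O2-C11 with a bond order of 0.27. In the ring I find C5-C3 with a bond order of 1.20, C6-C5 with a bond order of 1.24 and C6-C7 with a bond order of 1.53. The oxygen and the vinyl unit give C3-O2 with a bond order of 1.46 and C11-C9 with a bond order of 1.41.

How high is the barrier? Both energies and geometries were produced by a neural network potential named OrbMol v2. Energies are gas-phase electronic energy, counted from the reactant-side minimum, save where noted. For this step I take a 32.7 kcal/mol barrier. The path was traced from a single starting conformer.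

The blind forecast of 30.0 kcal/mol for the barrier lies 2.7 kcal/mol under the calculated value.

Where does the step finish? The calculation shows a reaction energy of 6.9 kcal/mol from start to end of the path. The potential was built to copy ωB97M-V/def2-TZVPD. To match DFT on like steps, the energy of the saddle point was lowered by three tenths of a kcal/mol.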